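Which bonds change in the step `C/[CH:1]=[C:5](/C)N.N[CH2:2][CH:7]=O>>C[C@H:1]([C@:5](C)(N)[CH:7]=O)[CH2:2]N`, what does each reacting atom bear in the product, and what barrier does the step have? The alkene `C/[CH:1]=[C:5](/C)N` has C5-C1 as its carbon-carbon double bond. C1 bears a methyl group and a hydrogen; C5 bears a methyl group and an amino group. The second molecule, `N[CH2:2][CH:7]=O`, is an aldehyde with C7 as its carbonyl carbon, which bears a hydrogen and the oxygen. Next to it stands the methylene carbon C2, which bears two hydrogens and an amino group, and C2-C7 is the single bond that joins these two carbons. Each of the two molecules is an open chain, and each has one amino group. Its class: steps of two public data sets, computed anew, in which bonds between the same elements form, break and change their order in the same pattern.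

Four carbons react: C1 and C5 of the alkene, C2 and C7 of the aldehyde. Two bonds form, C2-C1 and C7-C5, and one bond breaks, C2-C7. C5-C1 drops to a single bond. The aldehyde is thus cut into two parts, the aminomethyl group around C2 and the formyl group around C7, and each part ends up on one carbon of the former double bond: the aminomethyl group on C1, the formyl group on C5. No hydrogen changes its atom in this step, and the carbon-oxygen double bond of the aldehyde stands in the product as drawn. At the saddle point C1, C2, C7 and C5 form a ring of four atoms. The product `C[C@@H:1]([CH2:2]N)[C@:5](C)(N)[CH:7]=O` is again an open chain: its new bonds make C1 a carbon with a methyl group, a hydrogen, C2 and C5, and C5 a carbon with a methyl group, an amino group, C1 and C7. Both C1 and C5 are stereocentres as drawn.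

On geometries from B3LYP-D3(BJ)/def2-SVP throughout: electronic energies in the gas phase, with barriers from the separated molecules. Between B3LYP/def2-SVP and B3LYP-D3(BJ)/def2-SVP this step's barrier moves by -7.7 kcal/mol: from 67.6 kcal/mol to 59.9 kcal/mol. The 189 steps of its class computed alike show -7.1 kcal/mol in the median for that change, eight of ten between -8.6 kcal/mol and -5.6 kcal/mol: this step lies inside that span. A next step of this class computed alike: its barrier at B3LYP/def2-SVP plus the class's median, give or take 1.5 kcal/mol, is what to expect at B3LYP-D3(BJ)/def2-SVP: it held in eight of ten or more of these steps. On this step itself 67.6 kcal/mol with the median added gives 60.5 kcal/mol, 0.6 kcal/mol from the 59.9 kcal/mol at B3LYP-D3(BJ)/def2-SVP: within that allowance; with nothing added the two barriers lie 7.7 kcal/mol apart; this step is one of the 189 steps counted.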